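Study notes on one selenium shift, kept for later. What the forecaster could see: the structures of the step, the bonds that change, the level, the medium and what was asked. What it could not see: any number from the calculation. These notes keep the two apart, so the drawing comes before everything else.

The step as drawn: `CC(=O)[C:3](=[CH2:5])[CH2:2][Se@@:4](C)=[O:7]>>CC(=O)[C:3]([CH2:5][O:7][Se:4]C)=[CH2:2]`.

As drawn, from left to right, this step is a [2,3]-sigmatropic rearrangement of an allylic sulfoxide or selenoxide (the Mislow-Evans type).

Reading the left side atom by atom: Se4 carries a methyl group and the doubly bound O7, and it is joined to C2. C2 is a methylene attached to C3. C3 carries the acetyl group and is double-bonded to C5, a methylene end. On the right side, O7 links C5 to Se4, selenium keeps its methyl group, and the acetyl group is still on C3. C3 is now double-bonded to C2. So C5-O7 forms and C2-Se4 breaks. In the drawing C3-C2 rises to a double bond, while C5-C3 and Se4-O7 each drop to a single bond. Nothing on either side carries a formal charge. The left side has a stereo mark on selenium and the right side has none. The reacting atoms C2, C3, C5, O7 and Se4 form a ring of five atoms at the transition state.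

Now the reasoning from those structures alone. The forecaster judged that the acetyl group on C3 would stay conjugated with the carbon-carbon double bond on both sides of the arrow. The forecaster thought this group would neither strongly stabilize nor strongly destabilize the transition state. The forecaster thought the methyl on selenium would be innocent. The forecaster reasoned that the carbon-selenium bond was weak and long, so that breaking C2-Se4 would cost little. Forming a strong carbon-oxygen bond at C5 should release a great deal. The forecaster concluded that the step would be clearly exothermic. Because the step should be exothermic and the broken bond weak, the transition state should resemble the reactant more than the product. The forecaster expected C2-Se4 to be stretched only moderately beyond its normal length. The forecaster expected the new C5-O7 bond to be still quite long at that point. It guessed a value for each of these two lengths and a value for the barrier, and it judged the transition state to be early.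

Now the calculation, beginning with the geometry of the saddle point. The new bond appears in the optimised structure with C5-O7 measuring 2.00 Å at the transition state. The forecast of 2.05 Å for C5-O7 was 0.05 Å too long, which counts as a hit. For scale, the calculation also has C5-O7 measuring 1.43 Å at the product end of the path.

The breaking bond goes the same way, from its start. The path opens with C2-Se4 measuring 2.01 Å at the reactant end of the path. The optimised saddle point has C2-Se4 measuring 2.37 Å at the transition state. The forecast of 2.35 Å for C2-Se4 was 0.02 Å too short, which counts as a hit.

What motion carries the atoms over the pass? The saddle point has a single imaginary frequency of 285i cm-1. Of the stretching of the two forming and breaking bonds in the imaginary mode, C5-O7 makes up 79%, and of the stretching of the two forming and breaking bonds in the imaginary mode, C2-Se4 makes up 21%.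

Next the electrons, atom by atom around the ring. Charges are IAO charges and bond orders are Wiberg bond orders in the IAO basis, at B3LYP-D3(BJ)/def2-SVP. For selenium I note Se4 with a charge of 1.10 e at the reactant end of the path, then Se4 with a charge of 0.80 e at the transition state. The oxygen entry pairs O7 with a charge of -0.87 e at the reactant end of the path with O7 with a charge of -0.71 e at the transition state. One carbon end pairs C2 with a charge of -0.40 e at the reactant end of the path with C2 with a charge of -0.28 e at the transition state. The other carbon end pairs C5 with a charge of -0.25 e at the reactant end of the path with C5 with a charge of -0.14 e at the transition state.

How high is the pass? Energies are given in enthalpy at ωB97M-V/def2-TZVP//B3LYP-D3(BJ)/def2-SVP in the gas phase, unless something else is named, and a barrier is counted from the reactant at its lowest located minimum. Over the whole step the calculation arrives at a reaction energy in enthalpy between the separate, relaxed molecules of the two sides at ωB97M-V/def2-TZVP//B3LYP-D3(BJ)/def2-SVP in the gas phase that comes to -12.2 kcal/mol. The climb itself comes out as a barrier of 14.0 kcal/mol in enthalpy above the reactant at its lowest located minimum at ωB97M-V/def2-TZVP//B3LYP-D3(BJ)/def2-SVP in the gas phase. The blind forecast of 13.0 kcal/mol for the barrier in enthalpy above the reactant at its lowest located minimum at ωB97M-V/def2-TZVP//B3LYP-D3(BJ)/def2-SVP in the gas phase was 1.0 kcal/mol too low, which counts as a hit.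

One question remains: where on the path does the saddle point sit? The two bonds that are drawn as changing stand at a bond order of 0.40 for C5-O7 at the transition state and a bond order of 0.51 for C2-Se4. The three other bonds of the ring stand at a bond order of 1.31 for C3-C2, a bond order of 1.43 for C5-C3 and a bond order of 1.13 for Se4-O7. C5-O7 has covered 40% of the way to its product bond order, and C2-Se4 has covered 37% of the way to its product bond order. The two forming and breaking bonds have made 38% of their change in bond order on average. The blind forecast that the transition state would be early holds: the saddle point is early.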